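`C[C@H:5]1[CH:6]=[C:3](C=O)[CH2:8][C:1]1=[O:7]>>C/[CH:5]=[CH:6]/[C:3](C=O)=[CH2:8].[C-:1]#[O+:7]`

`C[C@@H:5]1[CH:6]=[C:3](c2ccccc2F)[CH2:8][C:1]1=[O:7]>>C/[CH:5]=[CH:6]/[C:3](c1ccccc1F)=[CH2:8].[C-:1]#[O+:7]`

One class holds both reactions shown: taken from left to right as drawn, either one is a cheletropic loss of carbon monoxide from a cyclic ketone to a diene.

Same core in both members: a five-membered ring of C1, C5, C6, C3 and C8, with C1 the ketone carbon bearing O7, a methyl group on C5, and a double bond between C6 and C3. On the left-hand side of each reaction stands this one cyclic ketone; on the right-hand side stand two molecules, an open-chain diene and carbon monoxide. The bond changes are identical for the formyl member and the 2-fluorophenyl member, so I note them once. C5-C1 and C8-C1 break, so the ring is gone, and C1 and O7 stand on their own as carbon monoxide, drawn with a triple bond. C5-C6 rises to a double bond, C3-C8 rises to a double bond, and C6-C3 drops to a single bond. No bond joins two atoms that were unbonded on the left. The diene chain runs C5, C6, C3, C8, with C8 a methylene end. The one changed group is on C3: a formyl group in the formyl member; in the 2-fluorophenyl member a benzene ring attached through one ring carbon, with fluorine on the neighbouring ring carbon. On both sides it sits directly on C3, an atom whose bonds change, and on the left C8 links C3 to C1.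

Reactants and products keep their gas-phase structures, and the solvent model is applied to these in a single-point calculation; the level B3LYP-D3(BJ)/def2-SVP and electronic energy are common to the four reaction energies; right-hand side less left-hand side, taken between the separate, relaxed molecules of the two sides: that is either member's reaction energy; two reaction energies within 1.0 kcal/mol of each other are too close to call; otherwise the more negative one is named as the lower.

The formyl member has a reaction energy of 28.5 kcal/mol in the gas phase, the 2-fluorophenyl member one of 30.8 kcal/mol: a difference of 2.3 kcal/mol, and the formyl member lies lower.

The reaction energies in a conductor-like polarizable continuum model of toluene are 30.1 kcal/mol (the formyl member) and 31.8 kcal/mol (the 2-fluorophenyl member); the two differ by 1.7 kcal/mol, with the formyl member the lower.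

The difference, the 2-fluorophenyl member's reaction energy less the formyl member's, is what a formal exchange would cost or give: the 2-fluorophenyl member's reaction forwards together with the formyl member's backwards.

Between the gas phase and the conductor-like model of toluene the shifts in reaction energy are +1.6 kcal/mol for the formyl member, +1.0 kcal/mol for the 2-fluorophenyl member; with its sign, the difference is +2.3 kcal/mol before and +1.7 kcal/mol after the change, 0.6 kcal/mol apart.

For this class the count runs over 320 pairs, which draw on 264 reactions: the median sizes are 1.3 kcal/mol for the shift of a reaction energy and 0.2 kcal/mol for the change of a difference; in eight pairs out of ten the change stays at 0.4 kcal/mol or less; 192 pairs can be ranked in the gas phase, and in the conductor-like model of toluene the ranking is unchanged in 178, reversed in none and lost, as too close, in 14; that count includes this pair.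

On a further pair from this class, take the difference in the conductor-like model of toluene to be its value in the gas phase: within 0.4 kcal/mol of that value eight times out of ten; in 178 of the 192 ranked pairs the lower member stays the same; for a single reaction energy the median shift is 1.3 kcal/mol, two times the difference's 0.2 kcal/mol or more; the 0.4 kcal/mol reflects how the differences scatter, not how accurate the continuum model is.

The rule, applied to this pair, misses by 0.6 kcal/mol, outside the 0.4 kcal/mol allowed; and the formyl member keeps the lower reaction energy from the gas phase to the conductor-like model of toluene.

How often such an estimate holds was counted on some computed cases of the class; for further cases it may hold less often.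

B3LYP-D3(BJ)/def2-SVP puts the gas-phase reaction energies too high: on the same geometries ωB97M-V/def2-TZVP gives +24.5 kcal/mol for the formyl member and +24.9 kcal/mol for the 2-fluorophenyl member. By those values the two reaction energies are too close to rank. In toluene, by the same solvent shifts as above, they become +26.1 kcal/mol for the formyl member and +25.9 kcal/mol for the 2-fluorophenyl member, so there the two reaction energies are too close to rank.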